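I start with the drawing: `C/[CH:4]=[CH:8]/C(F)(F)F.O=[N+]([O-])c1ccc([C:9](=[O:7])[O:5][OH:6])cc1>>C[C@H:4]1[C@H:8](C(F)(F)F)[O:6]1.O=[N+]([O-])c1ccc([C:9]([OH:7])=[O:5])cc1`. C4 and C8 are the two carbons of the double bond. C4 carries a methyl group. C8 carries a trifluoromethyl group. The other member is `C/[CH:4]=[CH:8]/C.O=[N+]([O-])c1ccc([C:9](=[O:7])[O:5][OH:6])cc1>>C[C@@H:4]1[C@@H:8](C)[O:6]1.O=[N+]([O-])c1ccc([C:9]([OH:7])=[O:5])cc1`, and there C8 carries a methyl group. The peracid `[O:7]=[C:9]([O:5][OH:6])c1ccc([N+](=O)[O-])cc1` is the same in both. I read off what must happen. C4-O6 and C8-O6 form, and the product `C[C@@H:4]1[O:6][C@H:8]1C(F)(F)F` closes. O6-H6 breaks and H6-O7 forms. O6-O5 breaks. The one change sits directly on C8, an atom that gains a bond.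

What should this one swap do? The forecaster pictured the alkene handing electrons to an electrophilic peracid oxygen. It reasoned that the barrier would depend mainly on how electron-rich the alkene was. It expected a methyl group on C8 to raise the pi orbital and make the double bond a better nucleophile. It expected the trifluoromethyl group to lower that orbital and draw density from C8. It reasoned that the alkene would then be a poorer donor. It concluded that the methyl member would have the lower barrier. It judged the swap a large electronic change, and it guessed a figure for the gap.

Energies are given in electronic energy at ωB97M-V/def2-TZVP//B3LYP-D3(BJ)/def2-SVP in the gas phase and a barrier is counted from the separated molecules, unless something else is named. The blind forecast that the methyl member would have the lower barrier holds: the barrier in electronic energy above the separated molecules at ωB97M-V/def2-TZVP//B3LYP-D3(BJ)/def2-SVP in the gas phase for the trifluoromethyl member, 24.4 kcal/mol, is higher than that for the methyl member, 18.0 kcal/mol. As to the size of the gap, the blind forecast of 6.0 kcal/mol for the gap by which the methyl member would lie below the other, both barriers taken in electronic energy above the separated molecules at ωB97M-V/def2-TZVP//B3LYP-D3(BJ)/def2-SVP in the gas phase, came out 0.4 kcal/mol too small, which counts as a hit. In the calculation, the barrier in electronic energy above the separated molecules at ωB97M-V/def2-TZVP//B3LYP-D3(BJ)/def2-SVP in the gas phase of the trifluoromethyl member lies 6.4 kcal/mol above that of the methyl member.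

I hold that difference in mind and go to the two transition states. Charges are IAO charges and bond orders are Wiberg bond orders in the IAO basis, at B3LYP-D3(BJ)/def2-SVP. The changed group stands on C8. The next bond to ask about is C8-O6, and with it C4-O6. C8-O6 and C4-O6 are about equally far along at the transition state of the trifluoromethyl member. For the methyl member, at the transition state of the methyl member, C4-O6 and C8-O6 are about equally far along.

Now I look at the hydrogen. O6-H6 is the bond to check against the others. At the transition state of the trifluoromethyl member, O6-H6 is less advanced than C8-O6, and at the transition state of the trifluoromethyl member, O6-O5 is further along than O6-H6. C8-O6 is further along than O6-H6 at the transition state of the methyl member, and at the transition state of the methyl member, O6-O5 is further along than O6-H6. I turn to H6-O7, the new bond to hydrogen. O6-O5 is further along than H6-O7 at the transition state of the trifluoromethyl member. At the transition state of the methyl member, H6-O7 is less advanced than O6-O5.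

How far has each path come at its saddle point? The transition state is early in both members. On average the several forming and breaking bonds stand at 29% of their change in bond order at the transition state of the trifluoromethyl member, and on average the several forming and breaking bonds stand at 24% of their change in bond order at the transition state of the methyl member. How evenly do the bonds change? The synchronicity at the transition state of the methyl member, 0.70, is smaller than that at the transition state of the trifluoromethyl member, 0.76. Where does the step end? The reaction energy in electronic energy between the separate, relaxed molecules of the two sides at ωB97M-V/def2-TZVP//B3LYP-D3(BJ)/def2-SVP in the gas phase for the trifluoromethyl member, -50.8 kcal/mol, is higher than that for the methyl member, -53.7 kcal/mol.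

Now the charges. The two members are about the same in the charge on O6, the charge on H6, the charge on O5 and the charge on O7, all at the transition state. Next is C8, the carbon with the changed group. The charge on C8 at the transition state of the trifluoromethyl member, -0.11 e, is more negative than that at the transition state of the methyl member, -0.04 e. Then C4, the carbon across the double bond. The charge on C4 at the transition state of the trifluoromethyl member, 0.01 e, is more positive than that at the transition state of the methyl member, -0.03 e. Does the charge on C4 go along with the barrier here? In this pair the lower barrier in electronic energy above the separated molecules at ωB97M-V/def2-TZVP//B3LYP-D3(BJ)/def2-SVP in the gas phase goes with the more negative charge on C4 at the transition state.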